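`c12c(N(CCCC)CC)nc(C)[n:2][c:8]1[n:1]([n:3]n2)-[c:4]1[c:9](cc(n[c:7]1[CH3:6])C)[CH3:5]`

Every atom keeps its bonds on both sides of this step, and the drawing at the end repeats the drawing at the start. A student asks: what does it cost to turn the pyridine about N1-C4? Here is the molecule.

`c12c(N(CCCC)CC)nc(C)[n:2][c:8]1[n:1]([n:3]n2)-[c:4]1[c:9](cc(n[c:7]1[CH3:6])C)[CH3:5]`

The moving bond is N1-C4, which joins the five-membered ring of the fused bicycle to the pyridine. The step is a rotation about the bond between two aromatic rings, by way of the flat form. Around N1-C4, N3 is bare, C8 belongs to a fused ring, C7 bears a methyl group and C9 bears a methyl group. The neural network potential OrbMol v2 supplied the coordinates and energies.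

The forecaster looked at the drawing and saw that the pyridine was doubly blocked, with a methyl group on each side of C4. A flat arrangement, it reasoned, pushed both methyl groups into the plane of the bicycle at once, one toward N3 and the other toward C8 and the nearby N2. Neither partner on the bicycle carried a substituent or a hydrogen, and the five-membered ring splayed its outer angles, which softened the clash without removing it. The forecaster judged the side facing C8 and N2 the tighter one, because the six-membered ring curved back toward the methyl group. It held that the small gain in conjugation from a flat form could not pay for this strain, and it placed the minimum nearly perpendicular, slightly off square because the edges of the bicycle were unequal. Bending of bond angles and some bowing out of plane were to relieve part of the strain at the flat passage. It settled on a moderate barrier, well below a biaryl with substituents on both rings but clearly above a case with one methyl group beside the moving bond.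

Now take the calculation, geometry first. In the flat form C8 lines up with C7, and N3 with C9. At the start the twist of one ring against the other is about 70°, at the transition state 5°, at the end about 70°. On the twist at the start the forecaster said 84°, which is about 14° too wide. The potential aims to copy ωB97M-V in def2-TZVPD. The torsion C8-N1-C4-C9 is 178° in the transition structure. N1-C4 goes from 1.42 Å at the start to 1.45 Å at the transition state and to 1.42 Å at the end. At the transition state the angle N1-C4-C7 comes to 123°; it is 119° at the start and 119° at the end. Look next at the contacts. Where C8 passes C7, the nearest approach is N2···H6 at 2.39 Å, and at the saddle point, where N3 meets C9, N3···H5 is down to 2.41 Å. The zero is the starting minimum, in gas-phase electronic energy. The answer to the question is a 20.0 kcal/mol barrier. The path was followed from a single initial conformer. The end lies at 0.1 kcal/mol against the start, which counts as level. The guess for the barrier, 12.5 kcal/mol, lay 7.5 kcal/mol too low. The passage with C8 facing C9 was not computed.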